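Start with what stands at the reactant end, where nothing has yet happened. One partner is `CC[C:1](C)=[N+:7]=[N-:5]`: the carbon C1 carries an ethyl and a methyl group and is doubly bonded to N7, which bears a formal positive charge; N7 in turn is doubly bonded to the terminal N5, which bears the negative one. The other partner is `CS[C:6]#[CH:2]`: a triple bond between C2, which carries a hydrogen, and C6, which carries the methylthio group. The product is `CC[C@:1]1(C)[N:7]=[N:5][C:6](SC)=[CH:2]1`, a ring of five atoms.

What has to change to get there? Reading the drawings side by side, two bonds form. C1-C2 is a new bond, and N5-C6 is a new bond. C1-N7 drops to a single bond. C2-C6 drops to a double bond.

That much is bookkeeping, and it leaves the real questions open. Do the two new bonds close in one go, or does one of them move while the other waits? Where on the path does the energy peak? How high is that peak, and how does the answer depend on the method that is asked?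

Before any of this can be put in figures, two conventions need fixing. For the energies: unless something else is named, an energy here is an electronic energy at B3LYP-D3(BJ)/def2-SVP in the gas phase, and a barrier is counted from the complex of the two partners. For the bonds: the bond orders are of Wiberg's kind, in the IAO basis and the charges are IAO charges.

Now to the path itself. What needs to be known at its beginning is where the two pairs of atoms stand and what the energy is there. In the calculation, at 1% of the stretch of the path in which the bonds change the electronic energy at B3LYP-D3(BJ)/def2-SVP in the gas phase is 5.5 kcal/mol above the complex of the two partners, with C1-C2 at 2.55 Å (bond order 0.08), N5-C6 at 2.73 Å (0.05).

The next thing to know is the top of the profile. The computed path has a barrier in electronic energy above the complex of the two partners at B3LYP-D3(BJ)/def2-SVP in the gas phase that comes to 10.1 kcal/mol. A sceptic asks for a second opinion on the same geometry, and a single-point evaluation returns a barrier in electronic energy above the complex of the two partners at ωB97M-V/def2-TZVP//B3LYP-D3(BJ)/def2-SVP in the gas phase that comes to 11.7 kcal/mol. And where on the path is this top? According to the calculation, the transition state lies at 27% of the stretch of the path in which the bonds change.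

Then the question of sequence, which the drawings alone leave undecided. Following the bond orders from one end to the other, along the path C1-C2 changes before N5-C6. Where exactly does each pass its midpoint? For the carbon-carbon bond, C1-C2 is half changed at 40% of the stretch of the path in which the bonds change; for the nitrogen-carbon bond, N5-C6 is half changed at 58% of that stretch.

What remains is the product end: are both ring bonds in place there, and where does the energy stand? Close to the end of the path, at 98% of the stretch of the path in which the bonds change the electronic energy at B3LYP-D3(BJ)/def2-SVP in the gas phase is 40.2 kcal/mol below the complex of the two partners, with C1-C2 at 1.54 Å (bond order 0.98), N5-C6 at 1.57 Å (0.96).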